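A: Take `CO[C:7](=O)[C@@:1]1(C)[CH:5]=[CH:9][C:6](N(C)C(C)=O)=[CH:4]1`. The ring has five carbons and two drawn double bonds. C1 is its quaternary carbon: it holds a methyl and the ester group, whose carbonyl carbon is C7. The ring neighbours of C1 are C5 and C4, and each of them bears a hydrogen. C4 is bonded to C6, which carries the amide nitrogen with its methyl and acetyl arms. C5 is bonded to C9, which bears a hydrogen.

B: What can move, and where can it go?

A: The ester group moves through C7, and the methyl stays on C1. C7-C1 breaks on both paths, and the two paths differ in the receiving carbon. The shift to the remote carbon is `CO[C:7](=O)[C@@:1]1(C)[CH:5]=[CH:9][C:6](N(C)C(C)=O)=[CH:4]1>>CO[C:7](=O)[C@@H:5]1[C:1](C)=[CH:4][C:6](N(C)C(C)=O)=[CH:9]1`, where C7-C5 forms. The shift towards the group is `CO[C:7](=O)[C@@:1]1(C)[CH:5]=[CH:9][C:6](N(C)C(C)=O)=[CH:4]1>>CO[C:7](=O)[C@H:4]1[C:1](C)=[CH:5][CH:9]=[C:6]1N(C)C(C)=O`, where C7-C4 forms.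

B: And the ring bonds?

A: On the remote path, C1-C4 rises to a double bond, and so does C9-C6, while C5-C9 and C6-C4 each drop to a single bond. On the other path, C1-C5 and C6-C9 rise to double bonds, while C4-C6 and C9-C5 each drop to a single bond.

B: What would one expect from the structures alone?

A: The forecaster reasoned that the ester group would pull electron density out of the ring at the transition state. It reasoned that the three ring carbons outside the bridge would behave like an allyl fragment with negative charge at its ends. A shift to C4 would place that charge on C5 and C6, and the nitrogen lone pair on C6 would push against it. A shift to C5 would place it on C9 and C4, and C6 would sit in the centre, where a donor should be harmless. The forecaster expected that the ester arriving at C4 would come close to the amide group, while C5 would have just the hydrogen on C9 beside it. The forecaster judged that the remote path would have the lower barrier. The gap was expected to stay limited, since the nitrogen would be a modest donor and the contact would be with a flexible group.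

B: Now the barriers.

A: What follows is electronic energy at ωB97M-V/def2-TZVP on geometries from B3LYP-D3(BJ)/def2-SVP in the gas phase wherever nothing else is named, with each barrier counted from the reactant at its lowest located minimum. On the order of the two paths, the blind forecast that the shift to the remote carbon path would have the lower barrier holds: the barrier in electronic energy above the reactant at its lowest located minimum at ωB97M-V/def2-TZVP//B3LYP-D3(BJ)/def2-SVP in the gas phase on the shift to the remote carbon path, 29.9 kcal/mol, is lower than that on the shift towards the group path, 31.0 kcal/mol. The blind forecast of 2.5 kcal/mol for the gap by which the shift to the remote carbon path would lie below the other, both barriers taken in electronic energy above the reactant at its lowest located minimum at ωB97M-V/def2-TZVP//B3LYP-D3(BJ)/def2-SVP in the gas phase, came out 1.4 kcal/mol too large, which counts as a hit.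

B: How does the fork stand in the calculation?

A: The shift to the remote carbon path is favoured over the shift towards the group path, of the paths computed, and the barrier in electronic energy above the reactant at its lowest located minimum at ωB97M-V/def2-TZVP//B3LYP-D3(BJ)/def2-SVP in the gas phase of the shift to the remote carbon path lies 1.1 kcal/mol below that of the shift towards the group path.

B: How far have the breaking and forming bonds come at each saddle point?

A: By bond order is meant the Wiberg bond order in the IAO basis, at B3LYP-D3(BJ)/def2-SVP. Going towards the group, C7-C4 has made 50% of its change in bond order at the transition state of the shift towards the group path, and C7-C1 has made 49% of its change in bond order. C7-C4 and C7-C1 are about equally far along at the transition state of the shift towards the group path. Going to the remote carbon, C7-C5 has made 44% of its change in bond order at the transition state of the shift to the remote carbon path, and C7-C1 has made 55% of its change in bond order.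

B: And the position of the two saddle points along their paths?

A: The transition state is central in both paths. As for the mean of the two bonds, the mean share of their change in bond order that the two forming and breaking bonds have made at the transition state of the shift towards the group path, 50%, and that at the transition state of the shift to the remote carbon path, 49%, are about the same.

B: Where do they part?

A: At the breaking bond, the share of its change in bond order that C7-C1 has made at the transition state of the shift towards the group path, 49%, is smaller than that at the transition state of the shift to the remote carbon path, 55%. For the balance between the two bonds, the synchronicity at the transition state of the shift to the remote carbon path, 0.89, is smaller than that at the transition state of the shift towards the group path, 1.00.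

B: What about the products?

A: The reaction energy in electronic energy between the separate, relaxed molecules of the two sides at ωB97M-V/def2-TZVP//B3LYP-D3(BJ)/def2-SVP in the gas phase on the shift to the remote carbon path, -2.9 kcal/mol, is higher than that on the shift towards the group path, -5.8 kcal/mol.

B: And the barriers from the calculation that supplied the geometries?

A: The barrier in electronic energy above the reactant at its lowest located minimum at B3LYP-D3(BJ)/def2-SVP in the gas phase on the shift towards the group path, 27.9 kcal/mol, and that on the shift to the remote carbon path, 27.2 kcal/mol, are about the same.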